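`CN(C)[C:1](=[S:6])[O:8][CH2:2]/[CH:7]=[CH:9]/C1CC1`

S6-C9 has to be made and O8-C2 has to be broken in `CN(C)[C:1](=[S:6])[O:8][CH2:2]/[CH:7]=[CH:9]/C1CC1>>CN(C)[C:1]([S:6][C@@H:9](C1CC1)[CH:7]=[CH2:2])=[O:8]`.

As drawn, from left to right, this step is a [3,3] rearrangement of an O-allylic thiono compound to the S-allylic thiolo compound, drawn as one step.

What is the molecule on the left? It is a thiocarbamate: C1 bears a dimethylamino group, a double bond to S6 and a single bond to O8. O8 carries the methylene carbon C2, and C2 is joined to C7, which holds a trans double bond to C9. C9 bears one hydrogen and a cyclopropyl ring.

What is the molecule on the right? It is an isomer of the first, in which C1 bears the dimethylamino group, a double bond to O8 and a single bond to S6. S6 is bonded to C9, a stereocentre drawn in one configuration, with a hydrogen, the cyclopropyl ring and C7 as its other three partners. C7 and C2 form a vinyl group, with C2 as its terminal methylene.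

Which drawn bonds change their order between the two sides? C1-O8 rises to a double bond, and S6-C1 drops to a single bond. C2-C7 rises to a double bond, and C7-C9 drops to a single bond.

One set of geometries, optimised at B3LYP-D3(BJ)/def2-SVP, serves both levels; all energies are electronic energies in the gas phase; by reaction energy is meant the difference between the reactant and the product, each at its lowest located minimum. For this step the calculation gives a reaction energy of -9.2 kcal/mol at B3LYP-D3(BJ)/def2-SVP and of -11.0 kcal/mol at B3LYP-D3(BJ)/def2-TZVP; the shift is -1.8 kcal/mol. In this class, with 367 steps counted, the shift has its median at -2.3 kcal/mol; -2.7 kcal/mol to -1.8 kcal/mol holds eight of ten; this step, one of those counted, lies at the upper end of that span. For a further step in this class, the estimate of the reaction energy at B3LYP-D3(BJ)/def2-TZVP is the value at B3LYP-D3(BJ)/def2-SVP less 2.3 kcal/mol, allowing 0.5 kcal/mol, that span's farthest reach from its median; what the margin covers is the shift's spread among the counted steps, not the error of either level. Worked on this step, -9.2 kcal/mol less 2.3 kcal/mol makes -11.5 kcal/mol; at B3LYP-D3(BJ)/def2-TZVP the calculation gives -11.0 kcal/mol; the difference, 0.5 kcal/mol, is inside the margin; if the 2.3 kcal/mol is left out, the gap comes to 1.8 kcal/mol.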